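`C[C:5]1=[CH:8]C[CH:4]=[CH:2]1.FC(F)(F)[CH:9]=[O:1]>>C[C:5]1=[CH:2][C@H:4]2C[C@@H:8]1[O:1][C@@H:9]2C(F)(F)F`

`C[C:5]1=[CH:8]C[CH:4]=[CH:2]1.C[CH:9]=[O:1]>>C[C:5]1=[CH:2][C@H:4]2C[C@@H:8]1[O:1][C@@H:9]2C`

Read from left to right, both reactions drawn here are of one class: each is a hetero-Diels-Alder reaction of a diene with a heterodienophile.

Both the trifluoromethyl member and the methyl member start from one diene, a methylcyclopentadiene: a five-membered carbon ring with the double bonds C5-C8 and C4-C2, joined through the single bond C2-C5, and a methylene carbon linking the diene ends C8 and C4. A methyl group on the inner diene carbon C5 stands in both reactions. The heterodienophile in each is an aldehyde with the double bond C9-O1, and the aldehyde carbon C9 carries the one group that is changed: a trifluoromethyl group in the trifluoromethyl member, which makes its partner trifluoroacetaldehyde, and a methyl group in the methyl member, which makes its partner acetaldehyde. The changes in the bonds are the same in both. Two new bonds form, C4-C9 and C8-O1, and no bond is lost outright. C9-O1, C5-C8 and C4-C2 each drop to a single bond, and C2-C5 rises to a double bond. C9 gains a bond in the reaction, so the changed group sits on a reacting atom. Each product is a bridged bicyclic ether: its six-membered ring runs through C4, C9, O1, C8, C5 and C2, and the methylene carbon bridges C4 and C8.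

The two barriers have one kind of zero: the separated molecules; both levels are asked on one set of geometries, optimised at B3LYP-D3(BJ)/def2-SVP; the barriers are told in electronic energy, in the gas phase; gaps of 1.0 kcal/mol or less are left uncalled. At B3LYP-D3(BJ)/def2-SVP, the trifluoromethyl member has a barrier of 7.4 kcal/mol and the methyl member one of 19.3 kcal/mol; the trifluoromethyl member's is the lower by 11.9 kcal/mol. At B3LYP-D3(BJ)/def2-TZVP the barrier is 12.0 kcal/mol for the trifluoromethyl member and 22.9 kcal/mol for the methyl member; the trifluoromethyl member's is the lower by 10.9 kcal/mol. Between B3LYP-D3(BJ)/def2-SVP and B3LYP-D3(BJ)/def2-TZVP the two barriers move by +4.6 kcal/mol (the trifluoromethyl member) and +3.6 kcal/mol (the methyl member); the gap, the methyl member's barrier less the trifluoromethyl member's, goes from +11.9 kcal/mol to +10.9 kcal/mol: a move of 1.0 kcal/mol. Across 509 counted pairs of 516 reactions in this class, barriers move by 3.8 kcal/mol in the median, gaps by 0.3 kcal/mol, each taken without its sign; in eight of ten pairs the gap moves by 0.9 kcal/mol at most; 357 of the pairs have a gap that is called at B3LYP-D3(BJ)/def2-SVP: at B3LYP-D3(BJ)/def2-TZVP the order is kept in 334 of these, turned round in 1 and too close to call in 22; this pair is one of those counted. With a further pair of the class in view, the estimate of the gap at B3LYP-D3(BJ)/def2-TZVP is the gap at B3LYP-D3(BJ)/def2-SVP, to within 0.9 kcal/mol in eight cases of ten; a barrier by itself moves by 3.8 kcal/mol in the median, at least twice as far as a gap (0.3 kcal/mol); the 0.9 kcal/mol comes from the spread of the gaps' moves and holds nothing of the error of either level. The gap of this pair moves by 1.0 kcal/mol, which lies beyond the 0.9 kcal/mol of eight in ten; and the order stands: the lower barrier is the trifluoromethyl member's at B3LYP-D3(BJ)/def2-SVP and at B3LYP-D3(BJ)/def2-TZVP.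

How often such an estimate holds was counted on some computed cases of the class; for further cases it may hold less often.

Each member's transition state is the exo one; the endo paths are not compared here.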